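I start where the forecaster started. The forecaster pictured six carbons in a ring of six, with one sigma bond traded for another. I write the reactant down as `CC(=O)O[C@H:2]([CH2:5][CH:1]=[CH2:6])[CH:4]=[CH2:7]` and the product as `CC(=O)O/[CH:2]=[CH:4]/[CH2:7][CH2:6][CH:1]=[CH2:5]`.

I read the drawn structures. C5-C2 breaks. C6-C7 forms. C1-C5 rises to a double bond. C2-C4 rises to a double bond. C6-C1 drops to a single bond. C4-C7 drops to a single bond. The acetate oxygen sits on C2, which is one end of the breaking bond. The ring of reacting atoms is a boat.

Now the forecaster's reasoning. The forecaster reasoned that the boat would put the two allylic parts face to face. It reasoned that this arrangement should cost energy over the alternative arrangement. The forecaster thought that the oxygen on C2 could feed a lone pair into the developing radical-like character there. It reasoned that this should loosen the breaking bond and should take something off the barrier again. The forecaster balanced the boat penalty against the oxygen's help, and that balance was the barrier it guessed.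

On geometry, the forecaster expected the breaking bond to be stretched further than the forming bond is formed. It expected the breaking bond to be the longer of the two partial bonds. The forecaster judged that both partial bonds would lie about midway between bonded and separated, and it reasoned that the double bonds would be about midway in their shift. The forecaster concluded that the position should be called central.

I turn to the calculation, geometry to begin with. The path runs in one stage. The saddle point carries a single imaginary frequency of 501i cm-1. It shows 2.27 Å for C6-C7 and 2.23 Å for C5-C2 at the transition state. For reference, the path has C5-C2 measuring 1.54 Å at the reactant end of the path, and it has C6-C7 measuring 1.54 Å at the product end of the path.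

How far have the bonds changed? A convention is needed: the charges are IAO charges and the bond orders are of Wiberg's kind, in the IAO basis, at B3LYP-D3(BJ)/def2-SVP. The calculation gives a bond order of 0.37 for C6-C7 at the transition state and a bond order of 0.37 for C5-C2. In terms of progress, C6-C7 has covered 37% of the way to its product bond order, and C5-C2 has covered 62% of the way to its product bond order. The calculation also says that the two forming and breaking bonds have made 49% of their change in bond order on average. The four pi bonds come next. I find a bond order of 1.47 for C1-C5 and a bond order of 1.41 for C2-C4. I find a bond order of 1.49 for C6-C1 and a bond order of 1.50 for C4-C7.

What about charge on the carbon that bears the oxygen? The calculation gives C2 with a charge of 0.09 e at the reactant end of the path and C2 with a charge of 0.06 e at the transition state.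

Now the energy. A convention again: energies are given in electronic energy at PBE0-D3(BJ)/def2-SVP//B3LYP-D3(BJ)/def2-SVP in the gas phase, unless something else is named, and a barrier is counted from the reactant at its lowest located minimum. The calculation gives a barrier of 42.2 kcal/mol in electronic energy above the reactant at its lowest located minimum at PBE0-D3(BJ)/def2-SVP//B3LYP-D3(BJ)/def2-SVP in the gas phase. Across the step it gives a reaction energy of -1.5 kcal/mol in electronic energy between the separate, relaxed molecules of the two sides at PBE0-D3(BJ)/def2-SVP//B3LYP-D3(BJ)/def2-SVP in the gas phase. How does the number depend on the functional? By the calculation, the same saddle point gives a barrier in electronic energy above the reactant at its lowest located minimum in the gas phase of 39.5 kcal/mol at B3LYP-D3(BJ)/def2-SVP, 47.5 kcal/mol at ωB97X-D/6-311+G(d,p), 47.4 kcal/mol at ωB97X-D/def2-SVP, 47.1 kcal/mol at ωB97X-D/def2-TZVP and 42.2 kcal/mol at PBE0-D3(BJ)/def2-SVP. And the medium? For acetonitrile, going from the gas phase to the SMD (solvation model based on density) continuum model of acetonitrile at B3LYP-D3(BJ)/def2-SVP, in electronic energy, moves the barrier by 0.3 kcal/mol, which counts as about the same.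

I go through the guesses one at a time. On the breaking bond: the blind forecast of 2.20 Å for C5-C2 at the transition state came out 0.03 Å too short, which counts as a hit. On the forming bond: the forecast of 2.02 Å for C6-C7 came out 0.25 Å too short. On the position along the path: the blind forecast that the transition state would be central holds: the transition state is central. On the height of the climb: the blind forecast of 39.0 kcal/mol for the barrier in electronic energy above the reactant at its lowest located minimum at PBE0-D3(BJ)/def2-SVP//B3LYP-D3(BJ)/def2-SVP in the gas phase came out 3.2 kcal/mol too low.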